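Notes to self. The forecaster had the two structures, the bonds that change, the level, the medium and the question, and no number from the calculation. The step as drawn: `C=C/[CH:9]=[N+:4](/C)[CH2-:7].COC(=O)OC[C:6]#[CH:5]>>C=C[C@@H:9]1[N:4](C)[CH2:7][C:6](COC(=O)OC)=[CH:5]1`. As drawn, from left to right, this step is a 1,3-dipolar cycloaddition of an azomethine ylide to an alkyne. Partner A is `C=C/[CH:9]=[N+:4](\[CH2-:7])C`, which bears N4, C7 and C9, and partner B is `[CH:5]#[C:6]COC(=O)OC`, which bears C5 and C6. Two bonds form, C9-C5 and C7-C6, and a ring of five atoms closes. C9 bears the vinyl group, C7 is a methylene end, and N4 bears a methyl group. C6 bears the carbonate-bearing methylene, and C5 is the terminal alkyne carbon.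

The forecaster reasoned that C7 would carry the larger share of the nucleophilic character and that the vinyl group would stabilize C9. It reasoned that the carbonate-bearing methylene would withdraw only weakly, so partner B would be close to unactivated. The forecaster expected C5 to be the more electrophilic site of partner B. In the pairing drawn, the electronic and spatial preferences should partly cancel, and neither forming bond should be strongly ahead of the other. The forecaster expected C9-C5 to be marginally shorter than C7-C6 because the carbonate-bearing methylene would stand in the way of the approach to C6. The barrier was expected to lie above that of a strongly electron-poor partner and beneath that of a thermal reaction between neutral closed-shell partners. The forecaster expected the strongly exothermic ring formation to push the transition state toward the reactants. It judged the transition state central all the same because the forming bonds would still be long and partner A only partly bent.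

Now the calculation. The path runs in one stage, with a single imaginary frequency of 293i cm-1 at the saddle point. The optimised saddle point has C9-C5 measuring 2.49 Å at the transition state. The forecast of 2.27 Å for C9-C5 turned out 0.22 Å too short. On the other side of the ring, the same structure has C7-C6 measuring 2.42 Å. The forecast of 2.32 Å for C7-C6 turned out 0.10 Å too short, which counts as a hit. Set side by side, C9-C5 at the transition state, 2.49 Å, is longer than C7-C6, 2.42 Å. The forecast that C9-C5 would be marginally the shorter of the two does not hold. The closed ring has C9-C5 measuring 1.51 Å at the product end of the path and C7-C6 measuring 1.51 Å.

Energies next. What follows is electronic energy at ωB97M-V/def2-TZVP on geometries from B3LYP-D3(BJ)/def2-SVP in the gas phase, with each barrier counted from the separated molecules, wherever nothing else is named. The whole step comes to a -85.0 kcal/mol reaction energy at ωB97M-V/def2-TZVP//B3LYP-D3(BJ)/def2-SVP in the gas phase, in electronic energy, between the separate, relaxed molecules of the two sides. For the cost of reshaping the partners at the saddle point, the electronic distortion energy of partner A at B3LYP-D3(BJ)/def2-SVP in the gas phase, 6.1 kcal/mol, and that of partner B, 6.4 kcal/mol, are about the same. Against that cost stands an electronic interaction energy of -15.8 kcal/mol between the two distorted partners at the transition state at B3LYP-D3(BJ)/def2-SVP in the gas phase. The bound pair faces a 5.3 kcal/mol barrier at ωB97M-V/def2-TZVP//B3LYP-D3(BJ)/def2-SVP in the gas phase, in electronic energy, above the complex of the two partners. The same saddle point carries a -1.6 kcal/mol barrier at ωB97M-V/def2-TZVP//B3LYP-D3(BJ)/def2-SVP in the gas phase, in electronic energy, above the separated molecules. The blind forecast of 14.0 kcal/mol for the barrier in electronic energy above the separated molecules at ωB97M-V/def2-TZVP//B3LYP-D3(BJ)/def2-SVP in the gas phase turned out 15.6 kcal/mol too high. Counted from the separated molecules this barrier is negative: the two first bind to a complex 6.9 kcal/mol below them, and the saddle point still lies below where they started.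

Back to the bonds. By bond order is meant the Wiberg bond order in the IAO basis, by charge the IAO charge, at B3LYP-D3(BJ)/def2-SVP. The two new contacts carry a bond order of 0.20 for C9-C5 at the transition state and a bond order of 0.22 for C7-C6. The remaining ring bonds on the list show a bond order of 1.29 for C9-N4, a bond order of 2.61 for C5-C6 and a bond order of 1.33 for N4-C7. For the new contacts, C9-C5 stands at 20% of its change in bond order, and C7-C6 stands at 22% of its change in bond order. C7-C6 and C9-C5 are about equally far along at the transition state. On average the two forming bonds stand at 21% of their change in bond order at the transition state. The blind forecast that the transition state would be central does not hold: the transition state is early.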